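Let us start from what is drawn. In `C[C:3](C)=[C:4](N)[CH3:8]` the atom C3 carries two methyl groups and is doubly bonded to C4; C4 carries an amino group and the methyl carbon C8, and H8 is one of the hydrogens on C8. The partner `C[C:1]#[N:5]` is small: C1 bears a methyl group and is triply bonded to N5.

Now we look at the product, `C/[C:1](=[N:5]/[H])[C:3](C)(C)[C:4](N)=[CH2:8]`. C3 is joined to C1, and the former H8 sits on N5. So C3-C1 forms, N5-H8 forms, and C8-H8 breaks. Around these, C3-C4 drops to a single bond, C4-C8 rises to a double bond, and the triple bond of the cyano group ends as a double bond. We trace the atoms that take part: C1, C3, C4, C8, H8, N5, and back to C1. At the saddle point the reacting atoms form a ring of six atoms.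

The saddle point and the minima on both sides of it were all optimised at B3LYP-D3(BJ)/def2-SVP, and each other level is a single point on those geometries. How high is the barrier at the geometry's own level? What does each of the other two levels give for it, and how large is each shift?

Before any energy goes on the board we fix our convention: energies are given in electronic energy at B3LYP-D3(BJ)/def2-SVP in the gas phase, unless something else is named, and a barrier is counted from the separated molecules. At the geometry's own level the calculation gives a barrier of 26.8 kcal/mol in electronic energy above the separated molecules at B3LYP-D3(BJ)/def2-SVP in the gas phase.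

We take the next name in turn, and here we find a barrier of 35.1 kcal/mol in electronic energy above the separated molecules at M06-2X/def2-TZVP//B3LYP-D3(BJ)/def2-SVP in the gas phase. As for the shift, going from B3LYP-D3(BJ)/def2-SVP to M06-2X/def2-TZVP//B3LYP-D3(BJ)/def2-SVP, in electronic energy in the gas phase, raises the barrier, counted from the separated molecules, by 8.3 kcal/mol.

The remaining level yields a barrier of 35.0 kcal/mol in electronic energy above the separated molecules at ωB97M-V/def2-TZVP//B3LYP-D3(BJ)/def2-SVP in the gas phase. For this one, going from B3LYP-D3(BJ)/def2-SVP to ωB97M-V/def2-TZVP//B3LYP-D3(BJ)/def2-SVP, in electronic energy in the gas phase, raises the barrier, counted from the separated molecules, by 8.2 kcal/mol.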